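The structures as drawn, `CC(C)(C)[C:1]#[N+:6][N-:4]C.Cl[C:8]#[CH:7]>>CC(C)(C)[c:1]1[n:6][n:4](C)[c:8](Cl)[cH:7]1`, place a tert-butyl group on C1, a methyl group on N4, a chlorine on C8 and a hydrogen on C7. The step drawn here, read from left to right, is a 1,3-dipolar cycloaddition of a nitrile imine to an alkyne. The nitrile imine `CC(C)(C)[C:1]#[N+:6][N-:4]C` is a chain of three reacting atoms, C1, N6 and N4. C1 is joined to N6 by a triple bond and carries the tert-butyl group as its one other substituent. N6 bears a formal positive charge, and N4, which holds the methyl group, bears a formal negative charge. The alkyne `Cl[C:8]#[CH:7]` has a triple bond between C7 and C8, with chlorine at C8 and hydrogen at C7, so its two ends are different. The nitrile imine also has two different ends, a carbon at one and a nitrogen at the other. The labels pair them in one particular way. Two bonds form: C1-C7, between the carbon bearing the tert-butyl group and the carbon bearing hydrogen, and N4-C8, between the nitrogen bearing the methyl group and the carbon bearing chlorine. Every atom of the two reactants stands in the product `CC(C)(C)[c:1]1[n:6][n:4](C)[c:8](Cl)[cH:7]1`, a neutral pyrazole whose five-membered ring is closed by these two new bonds. In that ring the chlorine-bearing C8 is bonded to the methyl-bearing N4. Drawn with alternating bonds, the ring has C1-N6 and C7-C8 as double bonds, each of them a triple bond in its reactant, and N6 and N4 carry no formal charge. Counted from the separated molecules: electronic energies, gas phase, geometries from B3LYP-D3(BJ)/def2-SVP throughout. The barrier of this step: 7.8 kcal/mol at M06-2X/def2-TZVP; 6.4 kcal/mol at ωB97M-V/def2-TZVP; the move, -1.4 kcal/mol. Among the 103 steps of its class computed alike the median move is -1.5 kcal/mol; between -2.1 kcal/mol and -1.1 kcal/mol lie eight of ten: this step lies inside that span. For a next step of this class computed alike: add the class's median to the barrier at M06-2X/def2-TZVP and allow for 0.6 kcal/mol: so near the sum came to the barrier at ωB97M-V/def2-TZVP in eight of ten or more of these steps. For this step too the sum came within the allowance: 6.3 kcal/mol, 0.1 kcal/mol from its barrier at ωB97M-V/def2-TZVP.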